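Begin with what sits on the reacting atoms. In the carbamic acid `N[C:7](O)=[O:2]` the carbonyl carbon C7 carries an amino group and a hydroxyl group besides its double bond to O2. In the alkene `C[C:5](C)=[CH2:3]` C5 carries two methyl groups and C3 is a plain methylene end. Put a carbonyl group against an alkene and a ring of four atoms with one oxygen in it can be drawn in two ways.

In channel 2 the new bonds are C3-C7 and C5-O2, giving `C[C:5]1(C)[O:2][C@:7](N)(O)[CH2:3]1`. In that product the two carbons without hydrogen, C5 and C7, are bonded to each other through O2 on one side and through C3 on the other. In channel 1 the new bonds are C5-C7 and C3-O2, giving `C[C:5]1(C)[C:7](N)(O)[O:2][CH2:3]1`, where C5 and C7 are direct neighbours in the ring. In both channels C5-C3 drops to a single bond, and C7-O2 drops to a single bond as well. In both, the reacting atoms form a ring of four atoms at the transition state.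

From the structures alone, a forecaster reasoned that C7 would be the electron-poor centre of the acid in spite of its two donating groups. It thought that the methylene end of the alkene would be the electron-rich one, and that C5 could best carry positive charge with the help of its methyl groups. The forecaster pictured channel 2 as an uneven ring closure in which the bond from C7 to C3 would run in front, while C5 would take on cationic character until O2 closes onto it. The forecaster argued that channel 1 would put the charges on the wrong atoms, and that it would also press the methyl groups against the amino and hydroxyl groups. The forecaster expected that channel 2 would have the lower barrier, by a clear margin.

Now to the two saddle points, bond by bond; the bond orders are of Wiberg's kind, in the IAO basis and the charges are IAO charges, at B3LYP-D3(BJ)/def2-SVP on the data set's geometries. For channel 2 the calculation gives this: C3-C7 has made 56% of its change in bond order at the transition state of channel 2, and C5-O2 has made 24% of its change in bond order. On the two new bonds there: at the transition state of channel 2, C5-O2 is less advanced than C3-C7. The alkene carbons of channel 2 show a charge of -0.39 e on C3 at the transition state of channel 2 and a charge of 0.29 e on C5. As a whole, the transition state of channel 2 is early.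

For channel 1 the calculation finds that C5-C7 has made 38% of its change in bond order at the transition state of channel 1, and C3-O2 has made 43% of its change in bond order. Its alkene carbons show a charge of -0.15 e on C5 and a charge of -0.06 e on C3. As a whole, the transition state of channel 1 is central.

The heights come next, and a word on bookkeeping goes in front of them: energies are given in electronic energy at B3LYP-D3/TZVP in the gas phase, unless something else is named, and a barrier is counted from the separate reactants, each as the data set optimised it on its own. The energies are the RGD1 data set's own, at B3LYP-D3/TZVP; the set assigned each saddle point to its reaction with a trained classifier and reports no path followed from any of them at a DFT level; bond orders and charges are ours, at B3LYP-D3(BJ)/def2-SVP on the data set's geometries. On which barrier is which: the blind forecast that channel 2 would have the lower barrier holds: the barrier in electronic energy at B3LYP-D3/TZVP in the gas phase (above the separate reactants, each as the data set optimised it on its own) on channel 1, 60.4 kcal/mol, is higher than that on channel 2, 51.1 kcal/mol. By the calculation, the barrier in electronic energy at B3LYP-D3/TZVP in the gas phase (above the separate reactants, each as the data set optimised it on its own) of channel 2 lies 9.3 kcal/mol below that of channel 1. On the size of the gap: the blind forecast of 5.0 kcal/mol for the gap by which channel 2 would lie below the other, both barriers taken in electronic energy at B3LYP-D3/TZVP in the gas phase (above the separate reactants, each as the data set optimised it on its own), came out 4.3 kcal/mol too small. No winner is named among these channels: the data set holds further channels from this reactant that are not told here.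

The two products differ too: by the calculation, the reaction energy in electronic energy at B3LYP-D3/TZVP in the gas phase (between the molecules of the two sides, each as the data set optimised it on its own) on channel 1, 15.4 kcal/mol, is higher than that on channel 2, 11.3 kcal/mol.

What sets the two saddle points apart on the carbonyl side? At the carbon, the calculation finds that the charge on C7 at the transition state of channel 1, 0.59 e, and that at the transition state of channel 2, 0.58 e, are about the same. At the oxygen, it finds that the charge on O2 at the transition state of channel 1, -0.59 e, is more positive than that at the transition state of channel 2, -0.67 e. Does the charge on O2 go along with the barrier here? In this pair the lower barrier in electronic energy at B3LYP-D3/TZVP in the gas phase goes with the more negative charge on O2 at the transition state.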